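The bonds to make and break can be read straight off the drawing: `[N-:9]=[N+:3]=[O:4].N#CCOC(=O)[CH:7]=[CH2:1]>>N#CCOC(=O)[C@@H:7]1[O:4][N:3]=[N:9][CH2:1]1`. Two bonds form, O4-C7 and N9-C1, and no bond breaks outright: O4-N3 drops to a single bond, and C7-C1 drops to a single bond. One molecule is nitrous oxide, a three-atom chain with N3 in the middle carrying the formal positive charge, N9 at one end carrying the formal negative charge, and O4 at the other end. The other molecule is an acrylate ester. Its alkene has two carbons: C1 is a methylene end with two hydrogens, and C7 bears one hydrogen and the ester group. The ester carbonyl carbon sits directly on C7, and the ester oxygen carries a methylene group that ends in a cyano group. The product has a new ring of five atoms, closed by the two new bonds and holding one oxygen, two nitrogens and two carbons. In it C7 bears O4 and C1 bears N9, the formal charges are gone, and C7 is now a stereocentre. We have computed 32 reactions of this reaction's class ourselves and counted them into a card (a summary in numbers, counted over reactions of one class); as drawn, each of them is a 1,3-dipolar cycloaddition of nitrous oxide to an alkene; all of them pair nitrous oxide with N-allylmaleimide, or a monosubstituted or 1,1-disubstituted alkene; the card takes, of each reaction, the path that bonds the substituted carbon of the alkene to the oxygen end of the dipole. At ωB97M-V/def2-TZVP//B3LYP-D3(BJ)/def2-SVP in the gas phase, all energies are electronic; a barrier counts from the separated molecules. Half of the card's barriers lie under 27.8 kcal/mol, half over it; the middle eight tenths reach from 27.0 kcal/mol to 28.4 kcal/mol. The card checks itself: one member is left out and estimated by the median of the rest, and so each in turn; the mean miss is 0.6 kcal/mol, and for 97% of the members the estimate comes within two kcal/mol. This reaction's own estimate, made without it, is 27.8 kcal/mol. This reaction's calculated barrier is 28.8 kcal/mol. The range of eight in ten of the card's barriers has this one over its upper end. By 1.0 kcal/mol the estimate is too low: a miss larger than the card's mean error, 0.6 kcal/mol. At the saddle point, O4-C7: between 2.11 Å and 2.23 Å in eight of ten of the card's reactions, 2.13 Å by the card's estimate, 2.11 Å in the calculation; N9-C1: between 1.91 Å and 2.01 Å in eight of ten of the card's reactions, 1.97 Å by the card's estimate, 1.90 Å in the calculation.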